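`C1[C@H](C[C@H]1[N:6]([C@H:2]1[CH2:4][CH2:8][CH2:7][NH:3][CH2:1]1)Cc1cc(Cl)c(Br)cc1)c1ccc(cc1)C`

We start with what hangs beside the ring. A benzyl group bearing bromine and chlorine on its aromatic ring sits on N6, and N6 also holds a cyclobutane ring, whose opposite carbon carries a methylphenyl group. All of that reaches the ring of interest through the single bond N6-C2. Here is the molecule on the board: `C1[C@H](C[C@H]1[N:6]([C@H:2]1[CH2:4][CH2:8][CH2:7][NH:3][CH2:1]1)Cc1cc(Cl)c(Br)cc1)c1ccc(cc1)C`.

The step is a piperidine ring moving out of its chair. The atoms that fold are C2, C1, N3, C7, C8 and C4, and the path around them runs from C2 through N3 to C4 and back to C2. Behind coordinates and energies stands OrbMol v2, a neural network potential. No bond forms or breaks along the way, and the drawing of the start serves equally for the end. C1, C7, C8 and C4 carry only their hydrogens, C2 carries the whole amine branch, and N3 carries H3.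

The drawing leaves several things open, and we put them on the board as questions. Where do N6 and H3 point at the start? What shape does the ring reach at the end of the step? How much pucker does the ring hold at the top? What happens to the geometry around N3 on the way? What does the passage cost in energy?

We take the shape first, following the ring through its three points. In the chair, N6 on C2 is equatorial and H3 on N3 is axial. A chair stands at the start and a twist-boat at the end. The total pucker of the ring reads 0.57 Å at the top, against 0.55 Å in the chair and 0.79 Å in the twist-boat. The potential approximates ωB97M-V in def2-TZVPD. Now we turn to N3, the one nitrogen with a hydrogen of its own. The sum of the three bond angles at N3 reads 338° at the top, against about 330° in the chair and about 335° in the twist-boat.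

That settles the shape, and the energies come next. The scale is gas-phase electronic energy, from the starting form. On that scale we read a climb of 10.5 kcal/mol to the saddle point. The path was traced from one starting conformer. The step ends 3.6 kcal/mol above its start, which leaves 6.9 kcal/mol for the reverse step. Our walk ends at this form of the ring. The opposite chair lies beyond this step and was left out.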